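Notes on `C[C:8](=O)[O:6]/[CH:9]=[N:4]/Cc1ccccc1>>C[C:8](=O)[N:4](Cc1ccccc1)[CH:9]=[O:6]`.

The forecaster reasoned that this would be a single concerted shift through a cyclic transition state made of N4, C8, O6 and C9, since the forming and the breaking bond would share C8. Reading the drawing for myself: in the reactant C8 carries the methyl group and a carbonyl oxygen and is joined to O6, O6 is joined to C9, and C9 carries one hydrogen and a double bond to N4, which also bears the benzyl group. In the product N4 is bonded to C8, C9 and the benzyl carbon, and O6 is left as the carbonyl oxygen on C9. So N4-C8 forms and O6-C8 breaks, while C9-O6 rises to a double bond and C9-N4 drops to a single bond.

As drawn, from left to right, this step is a Mumm rearrangement.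

Back to what the structures alone suggested. The forecaster pictured the lone pair of N4 attacking C8 while O6 departed. It reasoned that the cyclic geometry would force awkward angles at C8, which should be roughly tetrahedral at the saddle point. The forecaster judged that those angles would set the height of the barrier for a shift within one molecule. Both partial bonds should be stretched and of similar length. The forecaster reasoned that N4-C8 would stay a little longer than O6-C8, since a more polar carbon-oxygen bond should stretch more reluctantly. It reasoned that the tight ring could not stray far from symmetric, so it judged the transition state central.

Now the calculation, height first. What follows is free energy (low modes after Grimme, 1 M) at ωB97M-V/def2-TZVP on geometries from B3LYP-D3(BJ)/def2-SVP in the gas phase wherever nothing else is named, with each barrier counted from the reactant at its lowest located minimum. On the geometries optimised at B3LYP-D3(BJ)/def2-SVP, the saddle point's and those of the minima on both sides, the barrier in free energy (low modes after Grimme, 1 M) above the reactant at its lowest located minimum in the gas phase comes to 22.6 kcal/mol at B3LYP-D3(BJ)/def2-SVP, 22.2 kcal/mol at B3LYP-D3(BJ)/6-31G(d), 22.3 kcal/mol at PBE0-D3(BJ)/def2-TZVP, 23.5 kcal/mol at ωB97X-D/6-311+G(d,p) and 24.5 kcal/mol at ωB97M-V/def2-TZVP. The blind forecast of 28.0 kcal/mol for the barrier in free energy (low modes after Grimme, 1 M) above the reactant at its lowest located minimum at ωB97M-V/def2-TZVP//B3LYP-D3(BJ)/def2-SVP in the gas phase lies 3.5 kcal/mol over the calculated value. For the step as a whole, the calculation arrives at a reaction energy in free energy (low modes after Grimme, 1 M) between the separate, relaxed molecules of the two sides at ωB97M-V/def2-TZVP//B3LYP-D3(BJ)/def2-SVP in the gas phase that comes to -14.9 kcal/mol.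

Next the saddle point itself, which carries a single imaginary frequency of 375i cm-1. The bond that breaks starts with O6-C8 measuring 1.39 Å at the reactant end of the path, and the saddle point has O6-C8 measuring 1.80 Å at the transition state. The forecast of 1.80 Å for O6-C8 is exactly the calculated value and counts as a hit. The forming bond stands at N4-C8 measuring 1.94 Å. The forecast of 1.95 Å for N4-C8 is 0.01 Å longer than the calculated value and counts as a hit. At the other end of the path comes N4-C8 measuring 1.42 Å at the product end of the path.

For how far the bonds have come, by bond order is meant the Wiberg bond order in the IAO basis, by charge the IAO charge, at B3LYP-D3(BJ)/def2-SVP. Charges next, atom by atom, starting from the reactant. For the oxygen, the two points give O6 with a charge of -0.32 e at the reactant end of the path and O6 with a charge of -0.43 e at the transition state. For the nitrogen, they give N4 with a charge of -0.32 e at the reactant end of the path and N4 with a charge of -0.29 e at the transition state. The transition state carries N4-C8 with a bond order of 0.40 and O6-C8 with a bond order of 0.44. Around C9 the same structure has C9-O6 with a bond order of 1.34 and C9-N4 with a bond order of 1.59. For the motion over the saddle, N4-C8 makes up 39% of the stretching of the two forming and breaking bonds in the imaginary mode, and O6-C8 makes up 61% of the stretching of the two forming and breaking bonds in the imaginary mode. N4-C8 has covered 36% of the way to its product bond order at the transition state, and O6-C8 has covered 54% of the way to its product bond order. The two forming and breaking bonds have made 45% of their change in bond order on average. The blind forecast that the transition state would be central holds: the transition state is central.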